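Student: In this step, where does the transition state lie, and how high is the barrier?

Tutor: Let us begin at the reactant end, with the two molecules as they are drawn: `CCOC(=O)[C:6]#[N+:7][S-:8].C[N:3]=[CH2:9]>>CCOC(=O)[C:6]1=[N:7][S:8][N:3](C)[CH2:9]1`. The step drawn here, read from left to right, is a 1,3-dipolar cycloaddition of a nitrile sulfide to an imine. This way round is one of two ways in which these two partners could add; calculation alone does not settle which way such partners take in an experiment.

Take the left-hand molecule slowly. C6 carries the ester group and is drawn with a triple bond to N7. N7 bears a formal positive charge, and it is bonded to S8, which bears a formal negative charge. The imine has a methyl group on N3 and a double bond from N3 to its methylene end, C9.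

Now read the right-hand side of the arrow. There stands a five-membered ring. Going round it, C6 is bonded to N7, N7 to S8, S8 to N3, N3 to C9, and C9 back to C6. The ester group remains on C6 and the methyl group on N3, and no atom of the ring bears a formal charge. The chain of C6, N7 and S8 supplies three ring atoms, and the imine supplies the other two, C9 and N3.

From that comparison you can list the changes with no calculation at all. Two bonds form, C6-C9 and S8-N3. The first is a new carbon-carbon bond and the second a new sulfur-nitrogen bond. C9-N3 drops to a single bond. C6-N7 is drawn triple on the left and double on the right.

To follow these bonds with numbers, we need two conventions. Unless something else is named, an energy here is an electronic energy at B3LYP-D3(BJ)/def2-SVP in the gas phase and a barrier is counted from the complex of the two partners. Also, by bond order is meant the Wiberg bond order in the IAO basis.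

Along the path, the atoms to watch are C6 and C9, and also S8 and N3. 4% into the stretch of the path in which the bonds change, the electronic energy at B3LYP-D3(BJ)/def2-SVP in the gas phase stands at 6.1 kcal/mol above the complex of the two partners; C6-C9 is 2.54 Å long (bond order 0.07), S8-N3 is 2.95 Å long (0.06).

How high is the barrier? The calculation finds a 12.2 kcal/mol barrier at B3LYP-D3(BJ)/def2-SVP in the gas phase, in electronic energy, above the complex of the two partners. Beside it stands a 15.3 kcal/mol barrier at ωB97M-V/def2-TZVP//B3LYP-D3(BJ)/def2-SVP in the gas phase, in electronic energy, above the complex of the two partners.

Where does the transition state lie? The transition state lies at 36% of the stretch of the path in which the bonds change.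

Is that transition state early or late? At the transition state the two forming bonds stand, on average, at 32% of their change in bond order; under 40% counts as early and over 60% as late, so it is early; the per cent of the stretch measures something else, the place on the way. The path runs in one stage.

Now look again at C6 and C9, and at S8 and N3. 97% into the stretch of the path in which the bonds change, the electronic energy at B3LYP-D3(BJ)/def2-SVP in the gas phase stands at 21.3 kcal/mol below the complex of the two partners; C6-C9 is 1.53 Å long (bond order 0.97), S8-N3 is 2.01 Å long (0.84). The point at 97% of that stretch is not the path's end: its energy stands 8.1 kcal/mol above the minimum at the product end of the path. For the whole step, the calculation gives a reaction energy of -29.4 kcal/mol at B3LYP-D3(BJ)/def2-SVP in the gas phase, in electronic energy, between the minima at the two ends of the path. On the same geometries the more reliable ωB97M-V/def2-TZVP gives this step a reaction energy of -42.2 kcal/mol.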